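Start with what the forecaster could see, and what was kept out of view. It had the two drawn structures, the list of bonds that change, the method and the medium. It had no energy, no length and no bond order from the calculation. You are in the same position for the next few minutes, so look at the reactant, `[H]/N=C(/C[CH:8]([NH2:7])[CH3:6])[C:9](C)=[O:2]`, and at the product, `[H]/N=C(/C/[CH:8]=[N:7]/[H])[C:9](C)([OH:2])[CH3:6]`.

What has to happen? The methyl carbon C6 sits on C8, the carbon that also carries the amino nitrogen N7. In the product that methyl group stands on C9, the former carbonyl carbon. So C8-C6 breaks and C6-C9 forms. The hydrogen H7 travels as well: N7-H7 breaks and O2-H7 forms. C8-N7 rises to a double bond, and C9-O2 drops to a single bond. The ketone ends as a tertiary alcohol and the amine as an imine.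

How did the forecaster get from there to a barrier? The forecaster reasoned that a migrating methyl group should bridge two carbons poorly, since its bonding orbital points one way only. It thought that the growing double bond at C8 could help the methyl group to leave, and that the proton arriving on the oxygen could help C9 to take it up. Even so, the forecaster expected the cost of giving up a carbon-carbon bond and a bond from nitrogen to hydrogen in one event to be very large.

And the geometry? The forecaster pictured the methyl group placed evenly between its old and its new carbon. It reasoned that both bonds are single bonds between like atoms, and that the reaction should be driven strongly in neither direction. Both contacts should then be stretched to about the same degree, and the transition state should be central.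

Now to the calculation, beginning with the geometry at the saddle point, where the reacting atoms form a ring of six atoms. Take the new bond of the methyl group: the optimised structure has C6-C9 measuring 2.18 Å at the transition state. On this distance, the forecast of 2.15 Å for C6-C9 was 0.03 Å too short, which counts as a hit. What about the bond that the methyl group gives up? It starts as C8-C6 measuring 1.54 Å at the reactant end of the path, and the saddle point shows C8-C6 measuring 2.46 Å at the transition state. The forecast of 2.10 Å for C8-C6 was 0.36 Å too short.

The hydrogen deserves a look too. The same structure has N7-H7 measuring 1.07 Å and O2-H7 measuring 1.56 Å.

How far has each bond come? A convention is needed here: by bond order is meant the Wiberg bond order in the IAO basis, by charge the IAO charge, at B3LYP-D3(BJ)/def2-SVP. For the methyl group, C8-C6 has covered 73% of the way to its product bond order at the transition state, and C6-C9 has covered 41% of the way to its product bond order. For the hydrogen, N7-H7 has covered 22% of the way to its product bond order, and O2-H7 has covered 19% of the way to its product bond order. As for the sequence, along the path C8-C6 changes before C6-C9, and along the path N7-H7 and O2-H7 change together. Over all four, the four forming and breaking bonds have made 39% of their change in bond order on average at the transition state. That brings you to the place of the saddle point on the path: the blind forecast that the transition state would be central does not hold: the saddle point is early.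

Which motion carries the molecule over the top? The frequency analysis yields a single imaginary frequency of 502i cm-1, and of the stretching of the four forming and breaking bonds in the imaginary mode, O2-H7 makes up 45%.

The energies remain, and they need their convention: unless something else is named, an energy here is an electronic energy at ωB97M-V/def2-TZVP on geometries from B3LYP-D3(BJ)/def2-SVP in the gas phase, and a barrier is counted from the minimum at the reactant end of the path. Between the two ends, the calculation finds a reaction energy of 2.6 kcal/mol in electronic energy between the minima at the two ends of the path at ωB97M-V/def2-TZVP//B3LYP-D3(BJ)/def2-SVP in the gas phase. How high is the climb? It comes out as a barrier of 67.6 kcal/mol in electronic energy above the minimum at the reactant end of the path at ωB97M-V/def2-TZVP//B3LYP-D3(BJ)/def2-SVP in the gas phase. Set against that number, the blind forecast of 72.0 kcal/mol for the barrier in electronic energy above the minimum at the reactant end of the path at ωB97M-V/def2-TZVP//B3LYP-D3(BJ)/def2-SVP in the gas phase was 4.4 kcal/mol too high.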